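Read as drawn, the azide `Fc1c(F)c(F)c([N:8]=[N+:6]=[N-:5])c(F)c1F` carries a pentafluorophenyl ring on N8, and the alkyne `COC[C:1]#[CH:9]` carries a methoxymethyl group on C1, while its terminal carbon C9 bears a hydrogen. The product `COC[c:1]1[n:8](-c2c(F)c(F)c(F)c(F)c2F)[n:6][n:5][cH:9]1` places the aryl ring on N8 and the methoxymethyl group on the adjacent C1. Two bonds form, N8-C1 and N5-C9. The step drawn here, read from left to right, is a 1,3-dipolar cycloaddition of an azide to an alkyne.

The forecaster reasoned that the pentafluorophenyl ring would lower the azide's empty orbitals and make the azide a better acceptor toward the alkyne. It expected the methoxymethyl group on C1 to do little electronically. It thought that the aryl ring and this group ending up side by side at the N8-C1 bond would partly offset that help. The forecaster judged that the barrier would be only slightly reduced by the fluorinated ring. The forecaster reasoned that the reaction energy would be governed by a triple bond and the azide's cumulated pi system turning into two sigma bonds and a triazole ring. It expected a strongly exothermic step, trimmed a little by the two groups lying side by side in the product and by some twisting of the aryl ring.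

How high, then, is the climb to the saddle point? Unless something else is named, an energy here is an electronic energy at ωB97M-V/def2-TZVP on geometries from B3LYP-D3(BJ)/def2-SVP in the gas phase and a barrier is counted from the separated molecules. The calculation gives a 13.9 kcal/mol barrier at ωB97M-V/def2-TZVP//B3LYP-D3(BJ)/def2-SVP in the gas phase, in electronic energy, above the separated molecules. The blind forecast of 24.0 kcal/mol for the barrier in electronic energy above the separated molecules at ωB97M-V/def2-TZVP//B3LYP-D3(BJ)/def2-SVP in the gas phase was 10.1 kcal/mol too high.

Where does the count begin? The saddle point also carries a 22.1 kcal/mol barrier at ωB97M-V/def2-TZVP//B3LYP-D3(BJ)/def2-SVP in the gas phase, in electronic energy, above the complex of the two partners. A second reading of the gap between the two zeros comes next. Counted from the complex of the two partners the barrier in electronic energy at B3LYP-D3(BJ)/def2-SVP in the gas phase is 11.6 kcal/mol higher than counted from the separated molecules. Keep basis-set superposition in mind: with a double-zeta basis, partners that sit close use each other's basis functions, so the complex and the saddle point both come out a few kcal/mol too low relative to the separated molecules.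

The next thing to vary is the method applied to these structures. Level after level on the same structures (the saddle point and the minima on both sides, from B3LYP-D3(BJ)/def2-SVP), the barrier in electronic energy above the separated molecules in the gas phase reads 7.2 kcal/mol at B3LYP-D3(BJ)/def2-SVP, 13.2 kcal/mol at M06-2X/6-311+G(d,p), 13.4 kcal/mol at ωB97X-D/6-311+G(d,p), 16.6 kcal/mol at ωB97X-D/def2-TZVP and 13.9 kcal/mol at ωB97M-V/def2-TZVP. Expressed as a shift, with B3LYP-D3(BJ)/def2-SVP as the reference, M06-2X/6-311+G(d,p)//B3LYP-D3(BJ)/def2-SVP gives a barrier, counted from the separated molecules, that is 6.0 kcal/mol higher, in electronic energy in the gas phase. In the same terms, with B3LYP-D3(BJ)/def2-SVP as the reference, ωB97X-D/6-311+G(d,p)//B3LYP-D3(BJ)/def2-SVP gives a barrier, counted from the separated molecules, that is 6.2 kcal/mol higher, in electronic energy in the gas phase, and with B3LYP-D3(BJ)/def2-SVP as the reference, ωB97X-D/def2-TZVP//B3LYP-D3(BJ)/def2-SVP gives a barrier, counted from the separated molecules, that is 9.4 kcal/mol higher, in electronic energy in the gas phase.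

The continuum media come last. Going from the gas phase to a conductor-like polarizable continuum model of acetonitrile at B3LYP-D3(BJ)/def2-SVP, in electronic energy, raises the barrier, counted from the separated molecules, by 2.5 kcal/mol, and going from the gas phase to the SMD (solvation model based on density) continuum model of acetonitrile at B3LYP-D3(BJ)/def2-SVP, in electronic energy, raises the barrier, counted from the separated molecules, by 1.2 kcal/mol. Then, going from the gas phase to a conductor-like polarizable continuum model of toluene at B3LYP-D3(BJ)/def2-SVP, in electronic energy, raises the barrier, counted from the separated molecules, by 1.4 kcal/mol, and going from the gas phase to the SMD (solvation model based on density) continuum model of toluene at B3LYP-D3(BJ)/def2-SVP, in electronic energy, moves the barrier, counted from the separated molecules, by 0.1 kcal/mol: the two values count as about the same.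

What remains is where the step leads. The path shows a -65.4 kcal/mol reaction energy at ωB97M-V/def2-TZVP//B3LYP-D3(BJ)/def2-SVP in the gas phase, in electronic energy, between the minima at the two ends of the path. The same minima show a -62.3 kcal/mol reaction energy at B3LYP-D3(BJ)/def2-SVP in the gas phase, in electronic energy, between the minima at the two ends of the path. The two sides show a -73.7 kcal/mol reaction energy at ωB97M-V/def2-TZVP//B3LYP-D3(BJ)/def2-SVP in the gas phase, in electronic energy, between the separate, relaxed molecules of the two sides. The blind forecast of -62.0 kcal/mol for the reaction energy in electronic energy between the separate, relaxed molecules of the two sides at ωB97M-V/def2-TZVP//B3LYP-D3(BJ)/def2-SVP in the gas phase was 11.7 kcal/mol too high.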